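In `c1ccc(-[c:4]2o[cH:8][cH:6][cH:5]2)cc1.N#C/[CH:3]=[CH:7]/Cl>>N#C[C@@H:3]1[C@H:8]2O[C@:4](c3ccccc3)([CH:5]=[CH:6]2)[C@H:7]1Cl` the bonds to make are C4-C7 and C8-C3, and no bond breaks. As drawn, from left to right, this step is a Diels-Alder reaction.

Left side, part one: `c1ccc(-[c:4]2[cH:5][cH:6][cH:8]o2)cc1`, a furan with a phenyl group on it. The five-membered ring holds one oxygen and four carbons, and the oxygen is bonded to C4 and C8. C4 carries the phenyl group and no hydrogen; C5, C6 and C8 carry one hydrogen each. Written with localised double bonds, the ring has C4-C5 and C6-C8 double and C5-C6 single. Left side, part two: `N#C/[CH:3]=[CH:7]/Cl`, an alkene of two carbons joined by C7-C3. C3 carries the cyano group, C7 the chlorine, each has one hydrogen, and the cyano group and the chlorine are trans.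

Pairing of ends: the phenyl-bearing C4 is joined to the chlorine-bearing C7, and C8, with its hydrogen, to the cyano-bearing C3. C4-C5 drops to a single bond. C6-C8 drops to a single bond. C5-C6 rises to a double bond. C7-C3 drops to a single bond. At the saddle point the reacting atoms form a ring of six atoms, and the shape is endo, with the cyano group as reference group.

New in `N#C[C@@H:3]1[C@@H:8]2[CH:6]=[CH:5][C@@:4](c3ccccc3)(O2)[C@H:7]1Cl`: a six-membered carbon ring through C3, C7, C4, C5, C6 and C8, with the oxygen as a bridge between C4 and C8. C4 now bears four non-hydrogen neighbours, the phenyl group among them.

The two barriers told here count from the separated molecules; in this class two molecules meet at the saddle point; all at B3LYP-D3(BJ)/def2-SVP, geometries and harmonic frequencies too, as ideal gases at 298.15 K and 1 atm each. To reach a free energy of activation the electronic barrier is corrected for zero-point energy, for thermal enthalpy and, through minus the temperature times its change, for entropy. This step's barrier: 18.3 kcal/mol in electronic energy, 33.1 kcal/mol in free energy; the correction is +14.8 kcal/mol. By itself the entropy term is +14.3 kcal/mol: two molecules that moved freely are one unit at the saddle point, and that motion is now vibration. Four in five of 3,917 counted steps of the class show a correction from +14.2 kcal/mol to +15.8 kcal/mol, median +15.0 kcal/mol; this step's correction lies inside that range. Adding 15.0 kcal/mol to the electronic barrier of each of these steps gave the one in free energy to within 0.8 kcal/mol in at least four cases in five: the margin to keep. This step's own sum, 33.3 kcal/mol, misses the computed 33.1 kcal/mol by 0.2 kcal/mol: inside the margin.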